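Methanol, `[CH3:8][OH:1]`, has a hydroxyl group on C8, with O1 bearing H1 and C8 bearing H8. The ketone `COC[C:6](C)=[O:7]` has a methyl group and a methoxymethyl group on its carbonyl carbon C6, which is double-bonded to O7. The reaction as drawn is `[CH3:8][OH:1].COC[C:6](C)=[O:7]>>[CH2:8]=[O:1].COC[C@H:6](C)[OH:7]`.

The step drawn here, read from left to right, is an uncatalysed transfer of two hydrogens from an alcohol to a carbonyl group.

Which bonds to hydrogen change? H8 passes from C8 to C6: the H8-C8 bond breaks and the H8-C6 bond forms. H1 passes from O1 to O7: the O1-H1 bond breaks and the H1-O7 bond forms.

What becomes of the two carbon-oxygen bonds? C8-O1 rises to a double bond in the product `C=O`. C6-O7 drops to a single bond in the product `COC[C@H](C)O`.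

What stands on C6 in that alcohol? It bears four different groups: H8, the hydroxyl group of O7 and the former H1, the methyl group and the methoxymethyl group. The structure is drawn with one defined configuration at C6.

A barrier is counted from the separated molecules; every structure stays as optimised in the gas phase; a solvent model changes the energy alone; all barriers rest on electronic energies from B3LYP-D3(BJ)/def2-SVP.

The barrier of this step is 22.2 kcal/mol in the gas phase, 23.6 kcal/mol in a conductor-like polarizable continuum model of toluene, and the shift is +1.4 kcal/mol.

Across the 249 steps counted in this class, a median shift of +1.4 kcal/mol is found, and a span of +1.0 kcal/mol to +1.7 kcal/mol for eight of ten; this step is one of the counted; it lies within that span.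

Turning to a further step of this class, the barrier in the conductor-like model of toluene is estimated as the one in the gas phase plus 1.4 kcal/mol, the margin being 0.4 kcal/mol, the span's greatest distance from the median; no error of a continuum model is in that margin, only the spread of the shift.

Put to this step, the rule gives 22.2 kcal/mol plus 1.4 kcal/mol, or 23.6 kcal/mol: to the tenth the barrier computed in the conductor-like model of toluene; without the 1.4 kcal/mol of the rule the gap is 1.4 kcal/mol. This step's gas-phase barrier is better taken from ωB97M-V/def2-TZVP, which on the same geometries gives 31.4 kcal/mol.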